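How high is the barrier of this step, and which of its many numbers should I quote?

Begin with what sits on the reacting atoms in `C1C[N+:2]([O-:9])=[CH:7]C1.C[C:5]#[C:6]c1ccccn1>>C[C:5]1=[C:6](c2ccccn2)[C@H:7]2CCC[N:2]2[O:9]1`. C7 carries one hydrogen, stands in a five-membered ring and is double-bonded to N2. N2 carries a positive formal charge and holds O9, which carries the negative one. On the alkyne, C5 bears a methyl group and C6 bears the pyridine ring, attached through the ring carbon next to the ring nitrogen. Two bonds must form, C7-C6 and O9-C5, while C7-N2 drops to a single bond and C5-C6 drops from a triple to a double bond. At the transition state the reacting atoms form a ring of five atoms. The step drawn here, read from left to right, is a 1,3-dipolar cycloaddition of a nitrone to an alkyne.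

The forecaster reasoned that the alkyne would be a poorer partner than an activated alkene, because it must distort from its linear shape. It reasoned that the pyridine ring should help and that the methyl group should slow the step slightly. The forecaster thought the ring-locked nitrone would pay no conformational penalty. For the reaction energy the forecaster expected a strongly exothermic step, because an alkyne pi bond is weak beside the sigma bonds gained. It reasoned that the fused ring and the remaining weak nitrogen-oxygen bond should temper this.

Now to the energies: the level is ωB97M-V/def2-TZVP//B3LYP-D3(BJ)/def2-SVP in the gas phase, the energies are given in electronic energy and a barrier is counted from the separated molecules, unless something else is named. For this saddle point the calculation finds a barrier of 9.2 kcal/mol at ωB97M-V/def2-TZVP//B3LYP-D3(BJ)/def2-SVP in the gas phase, in electronic energy, above the separated molecules. The blind forecast of 16.0 kcal/mol for the barrier in electronic energy above the separated molecules at ωB97M-V/def2-TZVP//B3LYP-D3(BJ)/def2-SVP in the gas phase proved 6.8 kcal/mol too high.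

That is the bare electronic energy, and the other kinds of energy stand on the same saddle point. Take them in turn, like rungs of a ladder. The first rung brings a barrier of 10.4 kcal/mol at ωB97M-V/def2-TZVP//B3LYP-D3(BJ)/def2-SVP in the gas phase, in electronic energy with zero-point energy, above the separated molecules. The next rung brings a barrier of 9.8 kcal/mol at ωB97M-V/def2-TZVP//B3LYP-D3(BJ)/def2-SVP in the gas phase, in enthalpy, above the separated molecules. The rung above that gives a barrier of 24.0 kcal/mol at ωB97M-V/def2-TZVP//B3LYP-D3(BJ)/def2-SVP in the gas phase, in free energy (harmonic, 1 atm), above the separated molecules.

The treatment of low modes after Grimme gives each vibration an entropy between that of a harmonic oscillator and that of a free rotor, closer to the rotor the softer the vibration, while zero-point energy and enthalpy stay harmonic. That treatment gives a barrier of 24.3 kcal/mol at ωB97M-V/def2-TZVP//B3LYP-D3(BJ)/def2-SVP in the gas phase, in free energy (low modes after Grimme, 1 atm), above the separated molecules. A change of standard state brings a barrier of 22.1 kcal/mol at ωB97M-V/def2-TZVP//B3LYP-D3(BJ)/def2-SVP in the gas phase, in free energy (harmonic, 1 M), above the separated molecules. The same change on the Grimme treatment brings a barrier of 22.4 kcal/mol at ωB97M-V/def2-TZVP//B3LYP-D3(BJ)/def2-SVP in the gas phase, in free energy (low modes after Grimme, 1 M), above the separated molecules.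

From where is the barrier counted? A second zero gives a barrier of 18.3 kcal/mol at ωB97M-V/def2-TZVP//B3LYP-D3(BJ)/def2-SVP in the gas phase, in electronic energy, above the complex of the two partners. The count from the same zero also gives a barrier of 20.7 kcal/mol at ωB97M-V/def2-TZVP//B3LYP-D3(BJ)/def2-SVP in the gas phase, in free energy (harmonic, 1 atm), above the complex of the two partners. With the Grimme treatment it gives a barrier of 19.7 kcal/mol at ωB97M-V/def2-TZVP//B3LYP-D3(BJ)/def2-SVP in the gas phase, in free energy (low modes after Grimme, 1 atm), above the complex of the two partners.

That leaves where the step leads. The path has a reaction energy of -44.7 kcal/mol at ωB97M-V/def2-TZVP//B3LYP-D3(BJ)/def2-SVP in the gas phase, in electronic energy, between the minima at the two ends of the path. The geometry level has a reaction energy of -41.5 kcal/mol at B3LYP-D3(BJ)/def2-SVP in the gas phase, in electronic energy, between the minima at the two ends of the path. The two sides have a reaction energy of -54.6 kcal/mol at ωB97M-V/def2-TZVP//B3LYP-D3(BJ)/def2-SVP in the gas phase, in electronic energy, between the separate, relaxed molecules of the two sides. The blind forecast of -45.0 kcal/mol for the reaction energy in electronic energy between the separate, relaxed molecules of the two sides at ωB97M-V/def2-TZVP//B3LYP-D3(BJ)/def2-SVP in the gas phase proved 9.6 kcal/mol too high.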